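Student: Here is the reaction as drawn: `C[N:6]=[N+:7]=[N-:3].C[C:1](C)=[CH:8]C=O>>C[N:6]1[N:7]=[N:3][C:1](C)(C)[C@H:8]1C=O`. In the azide group, is it the central nitrogen, the one drawn with the positive formal charge, whose charge changes most toward the negative on the way to the transition state?

Tutor: The drawing shows methyl azide, `C[N:6]=[N+:7]=[N-:3]`, and an aldehyde with a doubly methylated carbon-carbon double bond, `C[C:1](C)=[CH:8]C=O`. They join to a five-membered ring with three nitrogen atoms, `C[N:6]1[N:7]=[N:3][C:1](C)(C)[C@H:8]1C=O`. Two bonds form, N6-C8 and N3-C1. For the azide and the aldehyde, at the reactant end of the path the two partners lie side by side in one complex.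

In e, and in the order reactant end of the path, transition state, product end, the labelled atoms bear these IAO charges, at B3LYP-D3(BJ)/def2-SVP: N6 -0.28, -0.17, -0.12; N7 0.33, 0.18, -0.02; N3 -0.22, -0.19, -0.19; C8 -0.23, -0.17, -0.09; C1 0.10, 0.06, 0.12.

On the central nitrogen of the azide, on the way to the transition state N7 has become more negative by 0.15 e: the largest such shift among the labelled atoms. N7 sits between the two other nitrogen atoms and is drawn without a formal charge in the ring. Its neighbour that bears the methyl group goes the other way: among the labelled atoms N6 has become more positive by 0.11 e on the way to the transition state, more than any other. N6 is the nitrogen that binds to the carbon next to the aldehyde group. Of the whole shift in charge on the labelled atoms about half lies before the transition state.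

Again reactant end, transition state, product end of the path: the Wiberg orders (IAO basis, at B3LYP-D3(BJ)/def2-SVP) of the bonds that change: N6-C8 0.00, 0.31, 0.97; N3-C1 0.00, 0.41, 0.95; N6-N7 1.56, 1.45, 1.13; C8-C1 1.75, 1.39, 0.93; N7-N3 2.28, 2.03, 1.83.

Over the bonds that form or break (N6-C8 and N3-C1), and not over those that only change their order, the synchronicity at the transition state comes to 0.86; at 1 all of them would have gone through the same share of their change in bond order. Reactant end of the path, transition state, product end: in that order, the sum of the Wiberg orders of the changing bonds that end at one atom: N7 (N6-N7 and N7-N3): 3.84, 3.48, 2.96, the transition state's neither the lowest nor the highest of the three by as much as 0.10; N6 (N6-C8 and N6-N7): 1.56, 1.76, 2.10, the transition state's neither the lowest nor the highest of the three by as much as 0.10. For the closing of the ring from azide and alkene the calculation finds a barrier of 20.1 kcal/mol in electronic energy above the separated molecules at ωB97M-V/def2-TZVP//B3LYP-D3(BJ)/def2-SVP in the gas phase.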